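The question: for the step `C/[N:8]=[C:9](\c1ccc(C2OCCO2)cc1)[N:5]=[N+:1]=[N-:2]>>C[n:8]1[c:9](-c2ccc(C3OCCO3)cc2)[n:5][n:1][n:2]1`, how high is the barrier, and how far does that number differ from level to level?

One bond has to be made, N8-N2, and none is broken outright. As drawn, N8-C9 and N5-N1 drop to single bonds and C9-N5 rises to a double bond. In the reactant, N1 carries the positive formal charge and N2 the negative one, and the product as drawn carries neither. The methyl group stays on N8, and C9 keeps its benzene ring with the cyclic acetal at the far end. The product holds a five-membered ring of four nitrogens and one carbon. The step drawn here, read from left to right, is an azide-tetrazole ring closure.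

The saddle point and the minima on both sides were optimised at B3LYP-D3(BJ)/def2-SVP, and every other level here is a single point on those geometries. Three questions are open. How high is the saddle point? What do the other levels give for it? How far does each stand from the level of the geometry? For the energies, what follows is electronic energy at B3LYP-D3(BJ)/def2-SVP in the gas phase wherever nothing else is named, with each barrier counted from the reactant at its lowest located minimum. The calculation finds a 13.0 kcal/mol barrier in electronic energy above the reactant at its lowest located minimum at B3LYP-D3(BJ)/def2-SVP in the gas phase for this step.

A change of basis set alone gives a 13.7 kcal/mol barrier in electronic energy above the reactant at its lowest located minimum at B3LYP-D3(BJ)/def2-TZVP//B3LYP-D3(BJ)/def2-SVP in the gas phase. A change of functional on the original basis set gives a 13.5 kcal/mol barrier in electronic energy above the reactant at its lowest located minimum at PBE0-D3(BJ)/def2-SVP//B3LYP-D3(BJ)/def2-SVP in the gas phase. The remaining level, which differs in functional and basis set both, gives a 15.1 kcal/mol barrier in electronic energy above the reactant at its lowest located minimum at ωB97X-D/def2-TZVP//B3LYP-D3(BJ)/def2-SVP in the gas phase.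

Now the reaction energies, in the same order. The starting level has a -18.2 kcal/mol reaction energy in electronic energy between the separate, relaxed molecules of the two sides at B3LYP-D3(BJ)/def2-SVP in the gas phase. The change of basis set gives a -16.7 kcal/mol reaction energy in electronic energy between the separate, relaxed molecules of the two sides at B3LYP-D3(BJ)/def2-TZVP//B3LYP-D3(BJ)/def2-SVP in the gas phase. The change of functional gives a -23.1 kcal/mol reaction energy in electronic energy between the separate, relaxed molecules of the two sides at PBE0-D3(BJ)/def2-SVP//B3LYP-D3(BJ)/def2-SVP in the gas phase. The remaining level gives a -22.1 kcal/mol reaction energy in electronic energy between the separate, relaxed molecules of the two sides at ωB97X-D/def2-TZVP//B3LYP-D3(BJ)/def2-SVP in the gas phase.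

That leaves the distance of each barrier from the level of the geometry. For the change of basis set, set against B3LYP-D3(BJ)/def2-SVP, B3LYP-D3(BJ)/def2-TZVP//B3LYP-D3(BJ)/def2-SVP moves the barrier, counted from the reactant at its lowest located minimum, by 0.7 kcal/mol, which counts as about the same, both in electronic energy in the gas phase. For the change of functional, set against B3LYP-D3(BJ)/def2-SVP, PBE0-D3(BJ)/def2-SVP//B3LYP-D3(BJ)/def2-SVP moves the barrier, counted from the reactant at its lowest located minimum, by 0.5 kcal/mol, which counts as about the same, both in electronic energy in the gas phase. For the remaining level, set against B3LYP-D3(BJ)/def2-SVP, ωB97X-D/def2-TZVP//B3LYP-D3(BJ)/def2-SVP raises the barrier, counted from the reactant at its lowest located minimum, by 2.1 kcal/mol, both in electronic energy in the gas phase.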